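Look first at what is drawn: `CC[N-:8]/[N+:5](C)=[N:2]/C.CO[CH:7]=[CH2:4]>>CC[N:8]1[N:5](C)[N:2](C)[C@H:7](OC)[CH2:4]1`. N8 carries an ethyl group and the formal negative charge. N5, bonded to both other nitrogens, carries a methyl group and the formal positive charge, and N2 at the other end of the chain carries a methyl group too. On the alkene, C7 bears the methoxy group and C4 is an unsubstituted methylene end. The new bonds are N2-C7 and N8-C4, while N2-N5 and C7-C4 drop to single bonds, and a five-membered ring closes. As drawn, from left to right, this step is a 1,3-dipolar cycloaddition of an azimine to an alkene. The transition state is endo, with the methoxy group as reference group, and its reacting atoms form a ring of five atoms.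

What has to be known before anyone quotes the barrier of this step? Which kind of energy is meant, and from which zero is it counted?

The convention comes first: unless something else is named, barriers are counted from the separated molecules and given in electronic energy, in the gas phase, at ωB97M-V/def2-TZVP//B3LYP-D3(BJ)/def2-SVP. On this convention the step carries a 22.7 kcal/mol barrier at ωB97M-V/def2-TZVP//B3LYP-D3(BJ)/def2-SVP in the gas phase, in electronic energy, above the separated molecules. Is the electronic energy enough for a sceptic? With zero-point energy the step shows a 24.1 kcal/mol barrier at ωB97M-V/def2-TZVP//B3LYP-D3(BJ)/def2-SVP in the gas phase, in electronic energy with zero-point energy, above the separated molecules.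

What about heat? The enthalpy of activation is the difference in enthalpy between the transition state and the starting point of the count. For this step the calculation has a 23.4 kcal/mol barrier at ωB97M-V/def2-TZVP//B3LYP-D3(BJ)/def2-SVP in the gas phase, in enthalpy, above the separated molecules.

The next thing to ask for is the free energy. In free energy the same saddle point carries a 37.1 kcal/mol barrier at ωB97M-V/def2-TZVP//B3LYP-D3(BJ)/def2-SVP in the gas phase, in free energy (harmonic, 1 atm), above the separated molecules. Does the treatment of the low modes matter? With the low modes after Grimme the step shows a 37.5 kcal/mol barrier at ωB97M-V/def2-TZVP//B3LYP-D3(BJ)/def2-SVP in the gas phase, in free energy (low modes after Grimme, 1 atm), above the separated molecules. And the standard state, the reference to which a free energy is tied? Changing it yields a 35.6 kcal/mol barrier at ωB97M-V/def2-TZVP//B3LYP-D3(BJ)/def2-SVP in the gas phase, in free energy (low modes after Grimme, 1 M), above the separated molecules.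

Still open is the zero of the count. Here the calculation has a 24.4 kcal/mol barrier at ωB97M-V/def2-TZVP//B3LYP-D3(BJ)/def2-SVP in the gas phase, in electronic energy, above the complex of the two partners. The same zero in free energy, with the low modes after Grimme, gives a 26.8 kcal/mol barrier at ωB97M-V/def2-TZVP//B3LYP-D3(BJ)/def2-SVP in the gas phase, in free energy (low modes after Grimme, 1 atm), above the complex of the two partners. How far apart do the two zeros lie? Counted from the complex of the two partners the barrier in electronic energy at B3LYP-D3(BJ)/def2-SVP in the gas phase is 3.8 kcal/mol higher than counted from the separated molecules. The depth of the complex is no sharp number here: in a double-zeta basis close partners borrow each other's basis functions, and that lowers both the complex and the transition state by a few kcal/mol against the separated molecules.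

Where does the path end? The step has a reaction energy of -30.8 kcal/mol at ωB97M-V/def2-TZVP//B3LYP-D3(BJ)/def2-SVP in the gas phase, in electronic energy, between the minima at the two ends of the path. The path also shows a reaction energy of -25.8 kcal/mol at B3LYP-D3(BJ)/def2-SVP in the gas phase, in electronic energy, between the minima at the two ends of the path.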